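The question is how this step runs from the drawn structures: which bonds change, how far they have come at the transition state and how high the barrier is.

In `c1ccc([N+:7](=[CH2:1])[O-:8])cc1.Brc1ccc([C:9]#[CH:4])cc1>>Brc1ccc([C:9]2=[CH:4][CH2:1][N:7](c3ccccc3)[O:8]2)cc1`, a phenyl group sits on the positively charged N7, which also carries the methylene carbon C1 and O8 with its negative formal charge, while C9 of the alkyne bears a para-bromophenyl group and C4 is the terminal alkyne carbon. As drawn, from left to right, this step is a 1,3-dipolar cycloaddition of a nitrone to an alkyne. Partner A is `[CH2:1]=[N+:7]([O-:8])c1ccccc1`, which bears C1, N7 and O8, and partner B is `[CH:4]#[C:9]c1ccc(Br)cc1`, which bears C4 and C9.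

Two bonds form, C1-C4 and O8-C9. C1-N7 drops to a single bond, and the triple bond C4-C9 becomes the double bond of the new ring. That ring has five members: C1, C4, C9, O8 and N7.

From the structures alone, the forecaster reasoned that C1-C4 should be shorter and further along because it joins two carbon atoms with better overlap and larger orbital coefficients at both ends. The forecaster argued that O8-C9 should lag because it involves the conjugated internal carbon and the oxygen, which it mistook for the less nucleophilic end, though in a nitrone the oxygen is the more nucleophilic one. It guessed a length for each of the two forming bonds at the saddle point. The forecaster reasoned that the alkyne would have to bend and give up part of its pi system. It also reasoned that the phenyl group on nitrogen would delocalise the dipole and that both effects should add to the barrier.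

The optimised saddle point shows 2.17 Å for C1-C4 and 2.30 Å for O8-C9 at the transition state. The forecast of 2.20 Å for C1-C4 turned out 0.03 Å too long, which counts as a hit. On the oxygen side, the forecast of 2.32 Å for O8-C9 turned out 0.02 Å too long, which counts as a hit. The finished ring has C1-C4 at 1.50 Å at the product end of the path and O8-C9 at 1.38 Å.

How far has each bond come? The charges are IAO charges and the bond orders are of Wiberg's kind, in the IAO basis, at B3LYP-D3(BJ)/def2-SVP. The saddle point carries a C1-C4 bond order of 0.35 at the transition state and an O8-C9 bond order of 0.22. In terms of progress, C1-C4 has made 34% of its change in bond order, and O8-C9 has made 21% of its change in bond order. The bonds already present stand at a C1-N7 bond order of 1.37, a C4-C9 bond order of 2.48 and an N7-O8 bond order of 1.25. As for the sequence, along the path C1-C4 changes before O8-C9. The blind forecast that C1-C4 would be further along than O8-C9 at the transition state has the numbers leaning in its favour: they put C1-C4 ahead, though not by enough on every measure for a firm call. The transition state is early, and the path has a single stage.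

Which partner gives electrons? Partner A has given up 0.03 e of charge at the transition state, and partner B has taken up 0.03 e of charge at the transition state.

How high is the barrier? Unless something else is named, an energy here is an electronic energy at M06-2X/def2-TZVP on geometries from B3LYP-D3(BJ)/def2-SVP in the gas phase and a barrier is counted from the complex of the two partners. The step has to pass a 16.3 kcal/mol barrier above the complex of the two partners, in electronic energy at M06-2X/def2-TZVP//B3LYP-D3(BJ)/def2-SVP in the gas phase. On its height, the blind forecast of 16.5 kcal/mol for the barrier in electronic energy above the complex of the two partners at M06-2X/def2-TZVP//B3LYP-D3(BJ)/def2-SVP in the gas phase turned out 0.2 kcal/mol too high, which counts as a hit.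

What does it cost to bend each partner into shape? The electronic distortion energy of partner A at B3LYP-D3(BJ)/def2-SVP in the gas phase, 8.6 kcal/mol, and that of partner B, 8.1 kcal/mol, are about the same. Against that cost stands an electronic interaction energy of -13.2 kcal/mol between the two distorted partners at the transition state at B3LYP-D3(BJ)/def2-SVP in the gas phase.

Where does the step end? The calculation arrives at a reaction energy that comes to -46.4 kcal/mol between the minima at the two ends of the path, in electronic energy at M06-2X/def2-TZVP//B3LYP-D3(BJ)/def2-SVP in the gas phase.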